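`CC(C)C[C@@H:5](C)[C:1](=O)[N:7]=[N+:9]=[N-:6]`

Look at C5 and C1 in the drawing. C5 is a stereocentre carrying a hydrogen, a methyl group, an isobutyl group and the carbonyl carbon C1. The isobutyl group is joined to C5 through its methylene carbon, and the branch with its two methyl groups starts at the next carbon along. C1 carries the carbonyl oxygen and an azide group, a chain of three nitrogens that runs N7, N9, N6, with N7 bonded to C1. The formal charges lie in that chain: plus on N9, minus on N6. The starting material is `CC(C)C[C@@H](C)C(=O)N=[N+]=[N-]`, and with the reacting atoms labelled it is `CC(C)C[C@@H:5](C)[C:1](=O)[N:7]=[N+:9]=[N-:6]`.

The change as drawn is `CC(C)C[C@@H:5](C)[C:1](=O)[N:7]=[N+:9]=[N-:6]>>CC(C)C[C@@H:5](C)[N:7]=[C:1]=O.[N:9]#[N:6]`. C5 moves from carbon to nitrogen: C5-C1 breaks, C5-N7 forms and N7-N9 breaks, all in the same step. C1-N7 rises to a double bond, and N9-N6 rises to a triple bond. One starting molecule gives two products. The first is the isocyanate `CC(C)C[C@@H](C)N=C=O`, labelled `CC(C)C[C@@H:5](C)[N:7]=[C:1]=O`, in which N7 stands between C5 and C1, and C1 is bonded to N7 and its oxygen. The second is molecular nitrogen, `[N:9]#[N:6]`, made up of N9 and N6.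

Where do the groups end up? The hydrogen, the methyl group and the isobutyl group all stay on C5, and the product is drawn with the same arrangement at that stereocentre, with nitrogen in the place of the carbonyl carbon. The carbonyl oxygen stays on C1, which is now the central carbon of the isocyanate group.

This reaction's class has a card, which rests on 34 reactions of our own computing; each is, as drawn, a Curtius rearrangement, and has a path that joins its two ends; all of them start from an acyl azide in which a secondary carbon shifts (Curtius). A barrier counts from the minimum at the reactant end of the path; all energies are electronic, at ωB97M-V/def2-TZVP//B3LYP-D3(BJ)/def2-SVP in the gas phase. From 25.7 kcal/mol to 29.6 kcal/mol run the middle eight tenths of the card's barriers; the median of all is 26.5 kcal/mol. How far such an estimate carries, the members show: left out in turn and given the median of the others, they are missed by 1.1 kcal/mol on the mean; for 79% of them the estimate lies within two kcal/mol. For this reaction the estimate, the median of the other members, is 26.6 kcal/mol. Its calculated barrier is 25.8 kcal/mol. Among the card's barriers this one lies at the lower edge of the span that holds eight of ten. The estimate missed by 0.8 kcal/mol, too high; that is about as large as the card's mean error of 1.1 kcal/mol. At the saddle point, for C5-N7 the card's middle eight tenths run from 2.19 Å to 2.26 Å, the card's estimate is 2.20 Å, the calculated length 2.20 Å; for C5-C1 the card's middle eight tenths run from 1.60 Å to 1.64 Å, the card's estimate is 1.60 Å, the calculated length 1.60 Å; for N7-N9 the card's middle eight tenths run from 1.75 Å to 1.81 Å, the card's estimate is 1.79 Å, the calculated length 1.79 Å. Judged by how far the bond changes have come, the transition state is early.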